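Look at the reaction as drawn before you think about anything else: `C=[CH:2][C:7](C)(C)[C:8](=[O:6])[N:3](C)C>>C[C:7](C)=[C:8]=[O:6].C=[CH:2][N:3](C)C`. Start with what sits on the reacting atoms. C7 is a quaternary carbon: it carries two methyl groups, the vinyl group through C2, and the carbonyl carbon C8. C8 bears the oxygen O6 and the nitrogen N3, and N3 carries two methyl groups of its own, which makes this end of the molecule a dimethylamide group. On the right you find two molecules, one holding C7, C8 and O6, the other holding C2 and N3. The two methyl groups on C7 stay on C7, O6 stays on C8, and the two methyl groups on N3 stay on N3.

Which bonds have to change? N3-C2 forms, C7-C2 breaks, N3-C8 breaks, and C7-C8 rises to a double bond. Keep your eye on C2: it is the atom that changes partners. Trace those bonds and you see that C2, C7, C8 and N3 form a ring of four atoms at the transition state. C8-O6 lies outside that ring.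

What should you expect from the structures alone, with no calculation at hand? The forecaster reasoned that a four-centre process of this kind would have no low-lying concerted pathway. It thought the orbitals at C2 would overlap poorly with C7 and N3 at once. It concluded that the step would be a hard one to climb. The forecaster judged the ketene and the enamine far less stable than the tertiary amide, and it concluded that the transition state should sit late and resemble the fragments.

And the sequence? The forecaster thought C7-C2 the weakest link. It expected that bond to change earlier than N3-C2, with the vinyl fragment then sliding onto N3. N3-C8 should let go only once N3-C2 had largely formed, because its cleavage would need C7 to have become trigonal. The forecaster concluded that the path through the single transition state would run in two stages: cleavage of C7-C2 with attachment of C2 to N3, then rupture of N3-C8 to release the ketene.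

Now turn to the calculation. Energies are given in electronic energy at B3LYP-D3(BJ)/def2-SVP in the gas phase, unless something else is named, and a barrier is counted from the minimum at the reactant end of the path. By bond order is meant the Wiberg bond order in the IAO basis, by charge the IAO charge.

Where on the path does the highest point come? The transition state comes at 49% of the stretch of the path in which the bonds change. Look at the three bonds that carry the story there: the new link between N3 and C2, and the two links that must go. 49% into the stretch of the path in which the bonds change, the electronic energy at B3LYP-D3(BJ)/def2-SVP in the gas phase stands at 80.4 kcal/mol above the minimum at the reactant end of the path; N3-C2 is 1.58 Å long (bond order 0.79), C7-C2 is 1.91 Å long (0.53), N3-C8 is 1.58 Å long (0.75). Concerning the position of this saddle point, the blind forecast that the transition state would be late does not hold: judged by how far the bond changes have come, the transition state is central.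

How high is the barrier, then? The calculation gives an 80.4 kcal/mol barrier in electronic energy above the minimum at the reactant end of the path at B3LYP-D3(BJ)/def2-SVP in the gas phase. Beside it stands an 80.5 kcal/mol barrier in electronic energy above the minimum at the reactant end of the path at ωB97M-V/def2-TZVP//B3LYP-D3(BJ)/def2-SVP in the gas phase. The blind forecast of 54.0 kcal/mol for the barrier in electronic energy above the minimum at the reactant end of the path at B3LYP-D3(BJ)/def2-SVP in the gas phase came out 26.4 kcal/mol too low.

Do the bonds change together or one after the other? Along the path N3-C2 changes before N3-C8. Take each bond in turn and ask where it reaches its midpoint. N3-C2 reaches half of its change at 41% of the stretch of the path in which the bonds change; C7-C2 reaches half of its change at 51% of that stretch; N3-C8 reaches half of its change at 65% of that stretch. The sequence at C2 comes next: the blind forecast that C7-C2 would change before N3-C2 along the path has the numbers leaning against it: they put N3-C2 ahead, though not by enough on every measure for a firm call. The forecast that the path would run in two stages does not hold: the path has a single stage.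

Now walk past the saddle point to the last point of the stretch, and look at the same three bonds again. 99% into the stretch of the path in which the bonds change, the electronic energy at B3LYP-D3(BJ)/def2-SVP in the gas phase stands at 47.7 kcal/mol above the minimum at the reactant end of the path; N3-C2 is 1.40 Å long (bond order 1.09), C7-C2 is 2.80 Å long (0.01), N3-C8 is 2.31 Å long (0.11). The point at 99% of that stretch is not the path's end: its energy stands 15.6 kcal/mol above the minimum at the product end of the path. For the whole reaction the calculation finds a reaction energy of 32.1 kcal/mol in electronic energy between the minima at the two ends of the path at B3LYP-D3(BJ)/def2-SVP in the gas phase.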